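Notes to self, starting with what sits where in `C[C:4]([O:9][C@@H:8](OC(F)(F)F)[CH:2]=[CH2:6])=[CH2:7]>>C[C:4](=[O:9])[CH2:7][CH2:6]/[CH:2]=[CH:8]/OC(F)(F)F`. C8 is the busy carbon: it carries one hydrogen, the trifluoromethoxy group, the ether oxygen O9 and the vinyl group made of C2 and C6. So C8 has two oxygens on it. O9 links C8 to C4. C4 carries a methyl group and a double bond to the methylene end C7. C2 has a double bond to the other methylene end, C6. Read along the backbone, that gives a chain of six atoms: C7, C4, O9, C8, C2, C6. There is a double bond at each end of that chain, and the single bond O9-C8 sits in the middle.

Now the product as drawn. C4 is a ketone carbon, still with its methyl group, and O9 is its carbonyl oxygen. C7 and C6 are two linked methylene carbons. C2 has a double bond to C8, and C8 holds on to its hydrogen and the trifluoromethoxy group. As drawn, that group and the carbon chain are trans across C8-C2. C8 is a stereocentre in the reactant and a double-bond carbon in the product. Both sides hold the same atoms, so this is a rearrangement inside one molecule.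

Bond by bond: C7-C6 forms and O9-C8 breaks. C4-O9 rises to a double bond and C7-C4 drops to a single bond. C8-C2 rises to a double bond and C2-C6 drops to a single bond. That is six bonds in the same step. At the saddle point the reacting atoms form a ring of six atoms, in a boat shape.

No structure was relaxed in a solvent: each number there rests on single points at the gas-phase geometries and is set against the gas phase; energies are electronic, at B3LYP-D3(BJ)/def2-SVP, the barrier counted from the minimum at the reactant end of the path; 0.5 kcal/mol or less counts as about the same. The calculation gives this step a barrier of 28.1 kcal/mol in the gas phase. In the conductor-like model acetonitrile lowers the barrier by 0.9 kcal/mol and toluene lowers it by 0.4 kcal/mol: the second counts as about the same as in the gas phase. In SMD acetonitrile lowers the barrier by 0.8 kcal/mol and toluene lowers it by 0.6 kcal/mol. Which of the two continuum models is used, the conductor-like one or SMD, moves the barrier by no more than 0.5 kcal/mol for either solvent. The charges are IAO charges. The labelled atoms, as drawn, are the six of the chain, C7, C4, O9, C8, C2 and C6; at them C7-C6 forms, O9-C8 breaks, C4-O9 and C8-C2 rise to double bonds, and C7-C4 and C2-C6 drop to single bonds. Signs aside, the labelled atoms bear about as much charge at the transition state as at the reactant end of the path. Of every 100 steps computed alike whose labelled atoms bear about as much charge, signs aside, at the transition state, acetonitrile in the conductor-like model lowers the barrier in 48, leaves it about the same in 35 and raises it in 17: this step is one of the 48 with the lower barrier; in SMD acetonitrile lowers this step's barrier.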